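In `CC[C@:7]1(C2OCCO2)[CH2:2][C:3](=O)[O:8]1>>CC[C:7](C1OCCO1)=[O:8].O=[C:3]=[CH2:2]`, two bonds break, C2-C7 and O8-C3, and C2-C3 and C7-O8 each rise to a double bond. As drawn, from left to right, this step is a [2+2] cycloreversion of a beta-lactone to a ketene and a carbonyl compound. The reactant has a four-membered ring of C7, C2, C3 and O8, in which C2 is joined to C7 and C3, and O8 is joined to C3 and C7. The two bonds that break are opposite sides of this ring and share no atom. C3 is the carbonyl carbon of the ring ester: it bears an exocyclic oxygen, which is unlabelled and keeps its double bond to C3 on both sides of the reaction. C2 is a methylene carbon with two hydrogens and no other substituent. C7 is a quaternary stereocentre: beyond C2 and O8 it bears an ethyl group and a five-membered dioxolane ring, attached through the ring carbon that stands between the two ring oxygens. Neither the ethyl group nor the dioxolane ring has a bond among those that change, and both stay attached to C7. One molecule gives two, and the atoms of the four-membered ring end up as two pairs, C2 with C3 and C7 with O8. The ketone `CC[C:7](=[O:8])C1OCCO1` has a new carbonyl group at C7, double-bonded to O8, and C7 is no longer a stereocentre. The ketene `[CH2:2]=[C:3]=O` has a new double bond between C2 and C3, so that C3 bears two double bonds and C2 is a terminal methylene. Counted from the reactant at its lowest located minimum; in this class one molecule passes through the saddle point; all at B3LYP-D3(BJ)/def2-SVP in the gas phase, the geometries and harmonic frequencies too. Added here is the change in zero-point energy, the energy that a molecule's vibrations keep even at absolute zero. 54.7 kcal/mol in electronic energy, 51.5 kcal/mol with zero-point energy: a correction of -3.2 kcal/mol. In the 166 reactions counted for this class the median correction is -3.0 kcal/mol, four in five from -3.5 kcal/mol to -2.6 kcal/mol. What to try on a further reaction of the class: take off 3.0 kcal/mol, allow a margin of 0.5 kcal/mol; at least four cases in five stayed inside that. Here: 51.7 kcal/mol with the median correction, 51.5 kcal/mol by the calculation: 0.2 kcal/mol apart, inside the margin.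

How often such an estimate holds was counted on some computed cases of the class; for further cases it may hold less often.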